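The step is drawn as `Fc1c(F)c(F)c(-c2cn[c:5]([N:9]=[N+:6]=[N-:2])[n:1]c2)c(F)c1F>>Fc1c(F)c(F)c(-c2cn[c:5]3[n:9][n:6][n:2][n:1]3c2)c(F)c1F`. The azido group sits on C5, which lies between N1 and the other ring nitrogen, and the pentafluorophenyl group stands on the ring carbon across from C5. Along the azido group the atoms run N9, N6, N2, with N9 bonded to C5 and N2 at the free end. N1-N2 forms as a new bond and links that free end to the ring nitrogen beside C5. The product carries a five-membered ring fused to the six-membered one. As drawn, from left to right, this step is an azide-tetrazole ring closure.

The forecaster pictured the lone pair on N1 acting as the nucleophile toward N2. The barrier was expected to depend on the bending of the azido group, the nucleophilic strength of N1 and what the six-membered ring would give up on fusion. The forecaster argued that the pentafluorophenyl group should make N1 a weaker nucleophile and raise the barrier. The closure was expected to trade the undisturbed ring and the linear azide for a new sigma bond and a new ring. The forecaster mistakenly judged that the second ring nitrogen should favour the closed form, whereas this electron-withdrawing nitrogen favours the open azide. It reasoned that the aryl group should pull the balance back toward the azide. The forecaster concluded that the closure should run downhill.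

Barriers are counted from the reactant at its lowest located minimum; unless something else is named they are given in electronic energy, in the gas phase, at ωB97M-V/def2-TZVP//B3LYP-D3(BJ)/def2-SVP. Closing the ring in the calculation means crossing a 24.4 kcal/mol barrier in electronic energy above the reactant at its lowest located minimum at ωB97M-V/def2-TZVP//B3LYP-D3(BJ)/def2-SVP in the gas phase. The blind forecast of 23.0 kcal/mol for the barrier in electronic energy above the reactant at its lowest located minimum at ωB97M-V/def2-TZVP//B3LYP-D3(BJ)/def2-SVP in the gas phase came out 1.4 kcal/mol too low, which counts as a hit.

Keeping the structures of the saddle point and of the minima on both sides as B3LYP-D3(BJ)/def2-SVP gave them, the barrier in electronic energy above the reactant at its lowest located minimum in the gas phase is 25.2 kcal/mol at B3LYP-D3(BJ)/def2-SVP, 22.3 kcal/mol at B3LYP-D3(BJ)/6-31G(d), 27.1 kcal/mol at M06-2X/6-311+G(d,p), 25.6 kcal/mol at M06-2X/6-31G(d) and 24.4 kcal/mol at ωB97M-V/def2-TZVP. In a first comparison, set against B3LYP-D3(BJ)/def2-SVP, B3LYP-D3(BJ)/6-31G(d)//B3LYP-D3(BJ)/def2-SVP lowers the barrier, counted from the reactant at its lowest located minimum, by 3.0 kcal/mol, both in electronic energy in the gas phase. In a second, set against B3LYP-D3(BJ)/def2-SVP, M06-2X/6-311+G(d,p)//B3LYP-D3(BJ)/def2-SVP raises the barrier, counted from the reactant at its lowest located minimum, by 1.9 kcal/mol, both in electronic energy in the gas phase. In a third, set against B3LYP-D3(BJ)/def2-SVP, M06-2X/6-31G(d)//B3LYP-D3(BJ)/def2-SVP moves the barrier, counted from the reactant at its lowest located minimum, by 0.4 kcal/mol, which counts as about the same, both in electronic energy in the gas phase.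

The path ends at `Fc1c(F)c(F)c(-c2cnc3nnnn3c2)c(F)c1F`. The ring closure has a reaction energy of 2.2 kcal/mol in electronic energy between the minima at the two ends of the path at ωB97M-V/def2-TZVP//B3LYP-D3(BJ)/def2-SVP in the gas phase. The path also shows a reaction energy of 7.4 kcal/mol in electronic energy between the minima at the two ends of the path at B3LYP-D3(BJ)/def2-SVP in the gas phase. The two sides have a reaction energy of 2.2 kcal/mol in electronic energy between the separate, relaxed molecules of the two sides at ωB97M-V/def2-TZVP//B3LYP-D3(BJ)/def2-SVP in the gas phase. The blind forecast of -4.0 kcal/mol for the reaction energy in electronic energy between the separate, relaxed molecules of the two sides at ωB97M-V/def2-TZVP//B3LYP-D3(BJ)/def2-SVP in the gas phase came out 6.2 kcal/mol too low.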